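`O=[N+]([O-])/[CH:3]=[CH:1]/[CH:4]=[CH2:7].N#C/[CH:6]=[CH:2]\C#N`

Let us start with the bonds, and you can check each against the drawing as we go. C7-C6 forms and C3-C2 forms. Inside the diene, C7-C4 drops to a single bond and C1-C3 drops to a single bond, while C4-C1 rises to a double bond. In the other molecule, C6-C2 drops to a single bond.

Who are the two molecules? The diene is `O=[N+]([O-])/[CH:3]=[CH:1]/[CH:4]=[CH2:7]`, with a nitro group on C3 and a plain methylene end at C7. Its counterpart is `N#C/[CH:6]=[CH:2]\C#N`, where C6 and C2 each bear one cyano group. Joined up, they give `N#C[C@H:6]1[CH2:7][CH:4]=[CH:1][C@@H:3]([N+](=O)[O-])[C@H:2]1C#N`. Follow the atoms round in that product and you pass C6, C7, C4, C1, C3 and C2, so the drawn molecule holds a ring of six carbons. The nitro group on C3 now has the cyano group on C2 as its neighbour.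

What does the saddle point look like? There the reacting atoms form a ring of six atoms, and the approach is endo. This structure and the minima on both sides were optimised at B3LYP-D3(BJ)/def2-SVP; every other level you will meet below is a single point on those geometries.

Now the questions you have to carry with you. How high is the climb to this saddle point? What does the ring closure give back? And what number appears when another level looks at the same step?

A convention comes before any energy: barriers are counted from the separated molecules; unless something else is named they are given in electronic energy, in the gas phase, at B3LYP-D3(BJ)/def2-SVP. For the geometry's own level the calculation finds a barrier of 14.3 kcal/mol in electronic energy above the separated molecules at B3LYP-D3(BJ)/def2-SVP in the gas phase. Across the whole step it gives a reaction energy of -40.0 kcal/mol in electronic energy between the separate, relaxed molecules of the two sides at B3LYP-D3(BJ)/def2-SVP in the gas phase.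

Keep the basis set and take the next name. You then read a barrier of 12.4 kcal/mol in electronic energy above the separated molecules at PBE0-D3(BJ)/def2-SVP//B3LYP-D3(BJ)/def2-SVP in the gas phase. Which way is the shift? Here in electronic energy in the gas phase, the change from B3LYP-D3(BJ)/def2-SVP to PBE0-D3(BJ)/def2-SVP//B3LYP-D3(BJ)/def2-SVP lowers the barrier, counted from the separated molecules, by 2.0 kcal/mol. The ring closure comes with a reaction energy of -50.4 kcal/mol in electronic energy between the separate, relaxed molecules of the two sides at PBE0-D3(BJ)/def2-SVP//B3LYP-D3(BJ)/def2-SVP in the gas phase.

Still in this basis set, the third name yields a barrier of 18.2 kcal/mol in electronic energy above the separated molecules at ωB97X-D/def2-SVP//B3LYP-D3(BJ)/def2-SVP in the gas phase. Against the starting level, in electronic energy in the gas phase, the change from B3LYP-D3(BJ)/def2-SVP to ωB97X-D/def2-SVP//B3LYP-D3(BJ)/def2-SVP raises the barrier, counted from the separated molecules, by 3.9 kcal/mol. Its companion is a reaction energy of -48.9 kcal/mol in electronic energy between the separate, relaxed molecules of the two sides at ωB97X-D/def2-SVP//B3LYP-D3(BJ)/def2-SVP in the gas phase.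

Now change the basis set. The result is a barrier of 22.1 kcal/mol in electronic energy above the separated molecules at ωB97X-D/def2-TZVP//B3LYP-D3(BJ)/def2-SVP in the gas phase, and in electronic energy in the gas phase, the change from B3LYP-D3(BJ)/def2-SVP to ωB97X-D/def2-TZVP//B3LYP-D3(BJ)/def2-SVP raises the barrier, counted from the separated molecules, by 7.8 kcal/mol. For the step as a whole you get a reaction energy of -41.3 kcal/mol in electronic energy between the separate, relaxed molecules of the two sides at ωB97X-D/def2-TZVP//B3LYP-D3(BJ)/def2-SVP in the gas phase.

One level is left. It returns a barrier of 19.6 kcal/mol in electronic energy above the separated molecules at M06-2X/def2-TZVP//B3LYP-D3(BJ)/def2-SVP in the gas phase. Beside it stands a reaction energy of -41.5 kcal/mol in electronic energy between the separate, relaxed molecules of the two sides at M06-2X/def2-TZVP//B3LYP-D3(BJ)/def2-SVP in the gas phase. And the shift? For this level, in electronic energy in the gas phase, the change from B3LYP-D3(BJ)/def2-SVP to M06-2X/def2-TZVP//B3LYP-D3(BJ)/def2-SVP raises the barrier, counted from the separated molecules, by 5.3 kcal/mol.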